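The bonds to be made in `O=[C:8]=[CH2:4].CC=[C:7]=[O:3]>>C/C=[C:7]1/[CH2:4][C:8](=O)[O:3]1` are C4-C7 and C8-O3. Nothing breaks outright in the drawing: C4-C8 in `[CH2:4]=[C:8]=O` drops to a single bond, and C7-O3 in `CC=[C:7]=[O:3]` drops to a single bond. C4 is the methylene end of `[CH2:4]=[C:8]=O`. C8 keeps its oxygen as a carbonyl group, and C7 keeps its double bond to the carbon that bears the methyl group. Read around the product `C/C=[C:7]1/[CH2:4][C:8](=O)[O:3]1`, the atoms C7, C4, C8 and O3 make a four-membered ring. As drawn, from left to right, this step is a [2+2] cycloaddition of two ketenes to a 4-alkylidene beta-lactone (the diketene type).

The saddle point of this step and the minima on both sides were optimised at B3LYP-D3(BJ)/def2-SVP. Every other level in this discussion is a single point on those geometries, with nothing reoptimised. How high is the barrier at the level of the geometry? How far does that number differ at each of the other levels, for this one saddle point? And what reaction energy does each level give? Energies are given in electronic energy at B3LYP-D3(BJ)/def2-SVP in the gas phase, unless something else is named, and a barrier is counted from the separated molecules.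

The shifts come before the barriers themselves, taken one functional after another and, where a functional appears twice, one basis set after another. In electronic energy in the gas phase, the change from B3LYP-D3(BJ)/def2-SVP to B3LYP/6-31G(d)//B3LYP-D3(BJ)/def2-SVP raises the barrier, counted from the separated molecules, by 2.2 kcal/mol. Next, in electronic energy in the gas phase, the change from B3LYP-D3(BJ)/def2-SVP to M06-2X/6-311+G(d,p)//B3LYP-D3(BJ)/def2-SVP raises the barrier, counted from the separated molecules, by 2.1 kcal/mol. Then, in electronic energy in the gas phase, the change from B3LYP-D3(BJ)/def2-SVP to M06-2X/def2-TZVP//B3LYP-D3(BJ)/def2-SVP raises the barrier, counted from the separated molecules, by 2.4 kcal/mol. Last in the series, in electronic energy in the gas phase, the change from B3LYP-D3(BJ)/def2-SVP to ωB97X-D/6-311+G(d,p)//B3LYP-D3(BJ)/def2-SVP raises the barrier, counted from the separated molecules, by 2.0 kcal/mol.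

Now the barriers themselves, in the same order of levels, with the level of the geometry at the head. For this saddle point the series opens with a barrier of 20.1 kcal/mol in electronic energy above the separated molecules at B3LYP-D3(BJ)/def2-SVP in the gas phase. Next stands a barrier of 22.4 kcal/mol in electronic energy above the separated molecules at B3LYP/6-31G(d)//B3LYP-D3(BJ)/def2-SVP in the gas phase. The series continues with a barrier of 22.3 kcal/mol in electronic energy above the separated molecules at M06-2X/6-311+G(d,p)//B3LYP-D3(BJ)/def2-SVP in the gas phase. Then comes a barrier of 22.5 kcal/mol in electronic energy above the separated molecules at M06-2X/def2-TZVP//B3LYP-D3(BJ)/def2-SVP in the gas phase. It closes with a barrier of 22.2 kcal/mol in electronic energy above the separated molecules at ωB97X-D/6-311+G(d,p)//B3LYP-D3(BJ)/def2-SVP in the gas phase.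

The two sides of the arrow have their own energy gap at each level, and the open question on them takes the same order. The step opens this second series with a -29.6 kcal/mol reaction energy in electronic energy between the separate, relaxed molecules of the two sides at B3LYP-D3(BJ)/def2-SVP in the gas phase. Next stands a -28.6 kcal/mol reaction energy in electronic energy between the separate, relaxed molecules of the two sides at B3LYP/6-31G(d)//B3LYP-D3(BJ)/def2-SVP in the gas phase. The series continues with a -27.8 kcal/mol reaction energy in electronic energy between the separate, relaxed molecules of the two sides at M06-2X/6-311+G(d,p)//B3LYP-D3(BJ)/def2-SVP in the gas phase. Then comes a -28.2 kcal/mol reaction energy in electronic energy between the separate, relaxed molecules of the two sides at M06-2X/def2-TZVP//B3LYP-D3(BJ)/def2-SVP in the gas phase. It closes with a -28.4 kcal/mol reaction energy in electronic energy between the separate, relaxed molecules of the two sides at ωB97X-D/6-311+G(d,p)//B3LYP-D3(BJ)/def2-SVP in the gas phase.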